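What has to happen to the bonds to carry `C[B:4](C)[C@@H:9]1[CH:7]=[CH:1][CH:5]=[C:3]1C(F)(F)F>>C[B:4](C)[C@H:7]1[CH:9]=[C:3](C(F)(F)F)[CH:5]=[CH:1]1` from left to right, and how high is the barrier on the way?

One bond has to be made and one has to be broken: B4-C7 forms and B4-C9 breaks. As drawn, from left to right, this step is a [1,5]-sigmatropic shift of a boryl group around a cyclopentadiene ring.

Start with the reactant. Its ring has five carbons, in the order C9, C7, C1, C5, C3, and the bond from C3 back to C9 closes it. C9 is the one saturated ring atom. It bears a hydrogen and the boron B4, and that boron carries two methyl groups as well, so it has three carbon neighbours in all. The two ring double bonds are C7-C1 and C5-C3. C3 bears the trifluoromethyl group and is bonded directly to C9, so the boron starts on the ring atom next to the substituted carbon. C9 has C7 as its other ring neighbour, and C7, C1 and C5 each bear one hydrogen. The boron therefore passes from C9 to the neighbour that has no substituent.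

The double bonds of the ring have to shift as well. C7-C1 drops to a single bond and C5-C3 drops to a single bond, while C9-C3 rises to a double bond and C1-C5 rises to a double bond. In the product, C7 is the saturated ring atom, bearing a hydrogen and the dimethylboryl group, and C9 bears a hydrogen and no boron. The trifluoromethyl group stays on C3, which now lies two ring bonds from C7.

Electronic energies in the gas phase, barriers from the reactant at its lowest located minimum; both levels on geometries from B3LYP-D3(BJ)/def2-SVP. +0.4 kcal/mol: by so much this step's barrier moves from B3LYP-D3(BJ)/def2-SVP, 6.6 kcal/mol, to B3LYP-D3(BJ)/def2-TZVP, 7.0 kcal/mol. Its class, 38 steps computed alike, has a median of +0.7 kcal/mol for that change, with eight of ten from +0.3 kcal/mol to +0.9 kcal/mol: this step lies inside that span. Add the class's median to a barrier at B3LYP-D3(BJ)/def2-SVP: in eight of ten or more of these steps the sum lay within 0.4 kcal/mol of the barrier at B3LYP-D3(BJ)/def2-TZVP; on a next step of the class allow for as much. On this step itself 6.6 kcal/mol with the median added gives 7.3 kcal/mol, 0.3 kcal/mol from the 7.0 kcal/mol at B3LYP-D3(BJ)/def2-TZVP: within that allowance; with nothing added the two barriers lie 0.4 kcal/mol apart; this step is one of the 38 steps counted.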